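Which bonds must be made and which must go, and between which labelled atoms, in `O=Cc1cccc([C:4]#[N+:5][S-:9])c1.[CH:7]#[CH:8]>>O=Cc1cccc(-[c:4]2[n:5][s:9][cH:8][cH:7]2)c1`? The step drawn here, read from left to right, is a 1,3-dipolar cycloaddition of a nitrile sulfide to an alkyne. Two bonds must be made: C4-C7 and S9-C8. Each joins an atom of one reactant to an atom of the other. No pair of bonded atoms comes apart in the drawing. What goes is the triple bond in C4-N5 and the triple bond in C7-C8, and each of these atom pairs stays joined by a bond of the new ring. The first reactant is a benzene ring with two substituents meta to each other: a formyl group and the nitrile sulfide unit. In that unit a ring carbon is bonded to C4, C4 is triple-bonded to N5, and N5 is bonded to S9. N5 bears the formal positive charge and S9 the formal negative charge. The second reactant is ethyne, whose carbons C7 and C8 bear one hydrogen each. The product is a neutral isothiazole, a five-membered ring running C4, N5, S9, C8, C7. The one substituent on the new ring stands at C4: the benzene ring with its formyl group. One set of geometries, optimised at B3LYP-D3(BJ)/def2-SVP, serves both levels; a reaction energy is the difference between the separate, relaxed molecules of the two sides; the energies are electronic, in the gas phase. At M06-2X/def2-TZVP this step's reaction energy is -84.2 kcal/mol; at ωB97M-V/def2-TZVP it is -90.3 kcal/mol; that is a shift of -6.1 kcal/mol. Among the 396 steps counted for this class, the same change of level shifts the reaction energy by -6.8 kcal/mol in the median, by -7.8 kcal/mol to -5.9 kcal/mol in eight of ten; this step is among those counted and lies inside that span. Given a further step of the class, the reaction energy at ωB97M-V/def2-TZVP is estimated as the one at M06-2X/def2-TZVP less 6.8 kcal/mol, usually to within 1.0 kcal/mol (how far the span above reaches from its median); it is the shift's spread that the margin measures: how near either level comes to the true value is another matter. Worked on this step, -84.2 kcal/mol less 6.8 kcal/mol makes -91.0 kcal/mol; at ωB97M-V/def2-TZVP the calculation gives -90.3 kcal/mol; 0.7 kcal/mol apart, inside the margin.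

How often such an estimate holds was counted on some computed cases of the class; for further cases it may hold less often.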